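`C1CC1[NH2+:2][BH3-:7].FC(F)(F)[C:3](C1CC1)=[O:5]`

The nitrogen N2 of `[BH3-:7][NH2+:2]C1CC1`, the partner common to all four members, bears a cyclopropyl ring, the hydrogen H2, a second hydrogen and the boron B7, and B7 bears H7 with two further hydrogens. N2 is drawn with a positive charge and B7 with a negative one. In the ketone `[O:5]=[C:3](C1CC1)C(F)(F)F` the carbonyl carbon C3 is double-bonded to O5 and bears a trifluoromethyl group and a cyclopropyl ring.

The whole step as drawn is `C1CC1[NH2+:2][BH3-:7].FC(F)(F)[C:3](C1CC1)=[O:5]>>C1CC1[NH:2][BH2:7].FC(F)(F)[C@@H:3](C1CC1)[OH:5]`. Two bonds form, H2-O5 and H7-C3, and two break, H2-N2 and B7-H7. H2 passes from N2 to O5, H7 passes from B7 to C3, and C3-O5 drops to a single bond. The products are the alcohol `O[C@H](C1CC1)C(F)(F)F` and `[BH2:7][NH:2]C1CC1`, in which N2 and B7 stay bonded. All four members share these changes, and the labels stay the same from member to member.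

What differs? Only the group on C3, bonded directly to the carbon that takes up H7. In `[O:5]=[C:3](c1ccco1)C(F)(F)F` and `[O:5]=[C:3](c1ccoc1)C(F)(F)F` it is the 2-furyl and the 3-furyl group, and in `CC[C:3](=[O:5])C(F)(F)F` it is the ethyl group. The members fall into three kinds. Two carry a five-membered ring with one oxygen atom, one carries a three-membered carbon ring, and one carries an open chain of two carbons. The 2-furyl ring is attached through the carbon next to the ring oxygen, and in the 3-furyl ring one ring carbon stands between the point of attachment and the ring oxygen. The trifluoromethyl group stays on C3 throughout.

What should order the barriers? The forecaster reasoned that the order would depend on how much each group stabilised the carbonyl and on how electrophilic it left C3. The ethyl group should give only weak donation and no conjugation, so C3 should stay strongly electrophilic and the barrier should be the lowest. The cyclopropyl group should donate into the carbonyl through its bent ring bonds, and it should sit just above ethyl. The forecaster thought that both furyl rings would conjugate with the carbonyl. The forecaster argued that the 3-furyl ring would stabilise the ketone moderately, on the mistaken premise that its ring oxygen would be badly placed to push electron density onto C3, when that oxygen is in fact conjugated with the carbonyl through one ring double bond. The forecaster reasoned that the 2-furyl ring would pass the lone pair of its oxygen straight into the carbonyl, and that C3 would be the least electrophilic there. That member should have the highest barrier, with the 3-furyl member expected between it and the cyclopropyl member.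

How high is the step in each member? Here the level is ωB97M-V/def2-TZVP//B3LYP-D3(BJ)/def2-SVP in the gas phase, energies are told in electronic energy and a barrier is measured from the separated molecules, save where something else is named. For the four barriers, the blind forecast that the barriers would rise in the order the ethyl member, the cyclopropyl member, the 3-furyl member and the 2-furyl member holds as far as the calculation tells them apart: in rising order of the barrier in electronic energy above the separated molecules at ωB97M-V/def2-TZVP//B3LYP-D3(BJ)/def2-SVP in the gas phase: the ethyl member, -0.8 kcal/mol; the cyclopropyl member, 1.1 kcal/mol, and the 2-furyl member, 1.5 kcal/mol, and the 3-furyl member, 1.9 kcal/mol, about the same. The calculation finds a range of 2.7 kcal/mol between the lowest and the highest value of the barrier in electronic energy above the separated molecules at ωB97M-V/def2-TZVP//B3LYP-D3(BJ)/def2-SVP in the gas phase in the series.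

Does anything else change from member to member? The reaction energy is the first quantity to ask about. In rising order of the reaction energy in electronic energy between the separate, relaxed molecules of the two sides at ωB97M-V/def2-TZVP//B3LYP-D3(BJ)/def2-SVP in the gas phase: the ethyl member, -27.3 kcal/mol; the 2-furyl member, -25.8 kcal/mol; the cyclopropyl member, -24.3 kcal/mol, and the 3-furyl member, -24.2 kcal/mol, about the same.

What do the saddle points look like? The optimised structures have 1.46 Å for H2-O5 and 1.40 Å for H7-C3 and 1.10 Å for H2-N2 and 1.37 Å for B7-H7 at the transition state of the cyclopropyl member, and beside it 1.46 Å for H2-O5 and 1.40 Å for H7-C3 and 1.11 Å for H2-N2 and 1.37 Å for B7-H7 at the transition state of the ethyl member. The two members with an oxygen in the ring carry 1.44 Å for H2-O5 and 1.42 Å for H7-C3 and 1.11 Å for H2-N2 and 1.37 Å for B7-H7 at the transition state of the 2-furyl member, and 1.45 Å for H2-O5 and 1.42 Å for H7-C3 and 1.11 Å for H2-N2 and 1.37 Å for B7-H7 at the transition state of the 3-furyl member.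

How far has each bond come? The bond orders are of Wiberg's kind, in the IAO basis, at B3LYP-D3(BJ)/def2-SVP. The transition state is early in all four members. On the side of H2, H2-O5 has made 23% of its change in bond order at the transition state of the cyclopropyl member, and H2-N2 has made 22% of its change in bond order. On the side of H7, H7-C3 has made 43% of its change in bond order, and B7-H7 has made 47% of its change in bond order. At the transition state of the cyclopropyl member, H2-O5 and H2-N2 are about equally far along. At boron, B7-H7 has made 46% of its change in bond order at the transition state of the ethyl member, and B7-H7 has made 48% of its change in bond order at the transition state of the 2-furyl member. At the transition state of the ethyl member, B7-H7 is further along than H2-N2, and B7-H7 is further along than H2-O5 at the transition state of the 3-furyl member.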